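`COc1cccc([NH2+:8][BH3-:7])c1.[CH2:4]=[O:2]`

Two molecules stand on the left of this reaction, and the reacting atoms can be read off the drawing. The nitrogen N8 carries a benzene ring with a methoxy group in the meta position, the boron B7 and two hydrogens, one of which is H8. B7 carries three hydrogens, one of which is H7. N8 has a formal positive charge and B7 a formal negative one. The second molecule is formaldehyde: its carbon C4 bears two hydrogens and a double bond to the oxygen O2, and neither atom has any other group on it.

As drawn, the reaction is `COc1cccc([NH2+:8][BH3-:7])c1.[CH2:4]=[O:2]>>COc1cccc([NH:8][BH2:7])c1.[CH3:4][OH:2]`. The step drawn here, read from left to right, is a transfer of two hydrogens from an amine borane to a carbonyl group.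

H8 passes from N8 to O2, and H7 passes from B7 to C4. Two bonds form, H8-O2 and H7-C4, and two break, H8-N8 and B7-H7. C4-O2 drops to a single bond. On the right of the drawing, N8 keeps one hydrogen and B7 keeps two, C4 has three hydrogens and O2 has one. The formal charges on N8 and B7 are gone. The ring and its methoxy group stand unchanged on both sides.

To follow the path, two conventions are needed. Barriers are counted from the complex of the two partners; unless something else is named they are given in electronic energy, in the gas phase, at B3LYP-D3(BJ)/def2-SVP. The charges are IAO charges and the bond orders are of Wiberg's kind, in the IAO basis.

Take H8 and H7, each with the atom that holds it and the atom that takes it over: at 1% of the stretch of the path in which the bonds change the electronic energy at B3LYP-D3(BJ)/def2-SVP in the gas phase is 1.8 kcal/mol above the complex of the two partners, with H8-O2 at 1.79 Å (bond order 0.07), H7-C4 at 2.05 Å (0.07), H8-N8 at 1.04 Å (0.81), B7-H7 at 1.24 Å (0.89).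

Both hydrogens end on the carbonyl group, the former H8 on O2 and the former H7 on C4. Where does the transition state lie? The transition state comes at 39% of the stretch of the path in which the bonds change.

How high is the energy of that transition state? The calculation finds a 5.7 kcal/mol barrier in electronic energy above the complex of the two partners at B3LYP-D3(BJ)/def2-SVP in the gas phase. Beside it stands a 10.4 kcal/mol barrier in electronic energy above the complex of the two partners at ωB97M-V/def2-TZVP//B3LYP-D3(BJ)/def2-SVP in the gas phase.

How far have the bonds come at the transition state? The four forming and breaking bonds have made 34% of their change in bond order at the transition state, on average: by that measure (under 40% early, over 60% late) it is early; where it lies on the way, in per cent of the stretch, is another measure.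

H7 has two bonds to watch, the one it loses to B7 and the one it gains to C4. How do these two stand against each other at the transition state? At the transition state, B7-H7 and H7-C4 are about equally far along. And how does H7-C4 stand against H8-O2 there? At the transition state, H7-C4 is further along than H8-O2.

The path runs in one stage.

Now look again at H8-O2, H7-C4, H8-N8 and B7-H7: at 99% of the stretch of the path in which the bonds change the electronic energy at B3LYP-D3(BJ)/def2-SVP in the gas phase is 19.2 kcal/mol below the complex of the two partners, with H8-O2 at 0.97 Å (bond order 0.80), H7-C4 at 1.11 Å (0.92), H8-N8 at 1.91 Å (0.07), B7-H7 at 2.12 Å (0.04).

At 99% of that stretch the path is not yet at its end: the energy there lies 7.7 kcal/mol above the minimum at the product end of the path. The calculation gives a -26.9 kcal/mol reaction energy in electronic energy between the minima at the two ends of the path at B3LYP-D3(BJ)/def2-SVP in the gas phase.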